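What happens to the barrier of this azide addition if the methylsulfonyl group on the alkene is replaced by an acetyl group?

Start with what is drawn. The reaction with the methylsulfonyl group is `N#Cc1ccc([N:7]=[N+:2]=[N-:1])cc1.CS(=O)(=O)[C:5](C)=[CH2:9]>>CS(=O)(=O)[C@:5]1(C)[N:7](c2ccc(C#N)cc2)[N:2]=[N:1][CH2:9]1`. The azide `N#Cc1ccc([N:7]=[N+:2]=[N-:1])cc1` is common to both members: a benzene ring carrying a cyano group on one side and the nitrogen chain on the other, with N7 on the ring, then N2, then the terminal N1. Its partner here is `[CH2:9]=[C:5](C)S(C)(=O)=O`, and in the other member it is `[CH2:9]=[C:5](C)C(C)=O`. In both alkenes C9 is a bare methylene end, while C5 carries a methyl group and the group that varies. That group sits directly on C5, an atom that gains a bond, and C9 is next to it. Two bonds form, N7-C5 and N1-C9, and C5-C9 and N7-N2 each drop to a single bond. The product ring holds C5, N7, N2, N1 and C9, five atoms in all.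

From these structures a forecaster expected the azide to act mainly as the electron donor. It reasoned that the barrier would then depend on how strongly the group on C5 would lower the empty orbital of the alkene. The forecaster thought the acetyl group would lower that orbital markedly through direct conjugation with the double bond. The forecaster judged that the methylsulfonyl group would lower it by a smaller amount, since it would withdraw through induction and conjugate less well. The tetrahedral sulfonyl group should also make it harder for N7 to bond to C5. The forecaster expected some loss of conjugation in the acetyl transition state to be outweighed by this activation. The forecaster concluded that the acetyl member would have the lower barrier, and it guessed a size for the gap.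

The setting, unless another is named: electronic energy, ωB97M-V/def2-TZVP//B3LYP-D3(BJ)/def2-SVP, the gas phase, with a barrier measured from the separated molecules. The blind forecast that the acetyl member would have the lower barrier holds: the barrier in electronic energy above the separated molecules at ωB97M-V/def2-TZVP//B3LYP-D3(BJ)/def2-SVP in the gas phase for the acetyl member, 16.9 kcal/mol, is lower than that for the methylsulfonyl member, 18.0 kcal/mol. As for the size of the gap, the blind forecast of 2.0 kcal/mol for the gap by which the acetyl member would lie below the other, both barriers taken in electronic energy above the separated molecules at ωB97M-V/def2-TZVP//B3LYP-D3(BJ)/def2-SVP in the gas phase, came out 0.9 kcal/mol too large, which counts as a hit. Member against member, the barrier in electronic energy above the separated molecules at ωB97M-V/def2-TZVP//B3LYP-D3(BJ)/def2-SVP in the gas phase of the methylsulfonyl member lies 1.1 kcal/mol above that of the acetyl member.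

Now look at each transition state, where the reacting atoms form a ring of five atoms. The varied group stands on C5, and the bond to look at next is N7-C5. N7-C5 at the transition state of the acetyl member, 2.24 Å, is longer than that bond at the transition state of the methylsulfonyl member, 2.18 Å. Then comes the other new bond, N1-C9, at the terminal nitrogen, set beside N7-C5 within each member. N1-C9 at the transition state of the acetyl member, 1.99 Å, is shorter than N7-C5, 2.24 Å, and N1-C9 at the transition state of the methylsulfonyl member, 1.98 Å, is shorter than N7-C5, 2.18 Å.

How far each bond has come needs one definition. By bond order is meant the Wiberg bond order in the IAO basis, at B3LYP-D3(BJ)/def2-SVP. On that scale, the two members are about the same in the N1-C9 distance, the share of its change in bond order that N7-C5 has made and the share of its change in bond order that N1-C9 has made, all at the transition state. At the transition state of the acetyl member, N1-C9 is further along than N7-C5. Along the path, the transition state is early in both members.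

The step ends at the two ring products, and there the reaction energy in electronic energy between the separate, relaxed molecules of the two sides at ωB97M-V/def2-TZVP//B3LYP-D3(BJ)/def2-SVP in the gas phase for the acetyl member, -29.8 kcal/mol, and that for the methylsulfonyl member, -30.1 kcal/mol, are about the same. The last pair of barriers comes from the geometry step itself: the barrier in electronic energy above the separated molecules at B3LYP-D3(BJ)/def2-SVP in the gas phase for the acetyl member, 10.2 kcal/mol, and that for the methylsulfonyl member, 9.7 kcal/mol, are about the same.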